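A: The forecaster saw no number from the calculation: no length, no charge, no energy. It saw the structures and the list of bonds that change. The step as drawn is `CCCC(=O)[N:6]=[S@:8](C)[CH2:9][C:4](C)=[CH2:5]>>CCCC(=O)[N:6]([CH2:5][C:4](C)=[CH2:9])[S:8]C`.

B: What can be read straight off that drawing?

A: On the left, S8 carries a methyl group, a double bond to nitrogen and the allyl chain through C9. N6 bears the four-carbon acyl group. C4 carries a methyl group and is drawn double to C5. On the right, C5 is bonded to N6, C4 is drawn double to C9, and sulfur is divalent, with its methyl group and a single bond to nitrogen. The step drawn here, read from left to right, is a [2,3] rearrangement of an allyl sulfilimine to an N-allyl sulfenamide.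

B: So which bonds change?

A: C5-N6 forms and C9-S8 breaks. C5-C4 drops to a single bond, and C4-C9 rises to a double bond.

B: What did the forecaster make of the acyl group on N6?

A: The forecaster reasoned that the carbonyl would pull on the nitrogen lone pair and leave nitrogen a weaker nucleophile toward C5. That should raise the barrier somewhat. The methyl group on C4 was thought to help the bond formation at C5. The forecaster concluded that the deactivated nitrogen would set the height of the barrier.

B: And the look of the transition state?

A: The forecaster reasoned that a strongly exothermic step would have a transition state that would not be late. It assumed that shifts of this sort would be fairly synchronous, with both bonds partly advanced. It concluded that the transition state would be central. The forecaster expected C5-N6 to be stretched beyond its final length and C9-S8 to be lengthened at that point.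

B: Take the new bond first.

A: The path ends on a C5-N6 distance of 1.47 Å at the product end of the path. The saddle point carries a C5-N6 distance of 2.38 Å at the transition state. The forecast of 2.25 Å for C5-N6 turned out 0.13 Å too short, which counts as a hit.

B: And the bond that breaks?

A: It starts from a C9-S8 distance of 1.88 Å at the reactant end of the path and stands at a C9-S8 distance of 2.38 Å at the transition state. The forecast of 2.35 Å for C9-S8 turned out 0.03 Å too short, which counts as a hit.

B: Distances give one view. What do the bond orders add?

A: Charges are IAO charges and bond orders are Wiberg bond orders in the IAO basis, at B3LYP-D3(BJ)/def2-SVP. At the saddle point the forming and breaking bonds show a bond order of 0.23 for C5-N6 at the transition state and a bond order of 0.43 for C9-S8. The allyl chain shows a bond order of 1.55 for C5-C4 and a bond order of 1.36 for C4-C9.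

B: Is there a sequence along the path?

A: The path has a single stage, and along the path C9-S8 changes before C5-N6.

B: What do sulfur and nitrogen carry?

A: The reactant has 0.84 e on S8 at the reactant end of the path and -0.68 e on N6. At the saddle point the same two atoms have 0.59 e on S8 at the transition state and -0.57 e on N6.

B: And the two ends of the allyl chain?

A: The reactant has -0.28 e on C5 at the reactant end of the path and -0.35 e on C9. The saddle point has -0.22 e on C5 at the transition state and -0.27 e on C9.

B: How far has each bond come at that point?

A: C5-N6 has made 23% of its change in bond order, and C9-S8 has made 49% of its change in bond order. On average the two forming and breaking bonds stand at 36% of their change in bond order. The saddle point has a synchronicity of 0.64 at the transition state. The shift is less synchronous than the forecaster assumed. The blind forecast that the transition state would be central does not hold: the saddle point is early.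

B: Now the energies. Where does the step end?

A: Energies are given in free energy (low modes after Grimme, 1 atm) at M06-2X/def2-TZVP//B3LYP-D3(BJ)/def2-SVP in the gas phase and a barrier is counted from the reactant at its lowest located minimum, unless something else is named. The step comes out with a reaction energy of -21.2 kcal/mol between the reactant and the product, each at its lowest located minimum, in free energy (low modes after Grimme, 1 atm) at M06-2X/def2-TZVP//B3LYP-D3(BJ)/def2-SVP in the gas phase.

B: And how high is the barrier across the methods?

A: With the saddle point and the minima on both sides kept as optimised at B3LYP-D3(BJ)/def2-SVP, the barrier in free energy (low modes after Grimme, 1 atm) above the reactant at its lowest located minimum in the gas phase comes to 16.1 kcal/mol at B3LYP-D3(BJ)/def2-SVP, 16.9 kcal/mol at B3LYP-D3(BJ)/6-31G(d), 22.6 kcal/mol at M06-2X/6-31G(d), 26.2 kcal/mol at ωB97M-V/def2-TZVP and 25.0 kcal/mol at M06-2X/def2-TZVP. The blind forecast of 22.0 kcal/mol for the barrier in free energy (low modes after Grimme, 1 atm) above the reactant at its lowest located minimum at M06-2X/def2-TZVP//B3LYP-D3(BJ)/def2-SVP in the gas phase turned out 3.0 kcal/mol too low.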